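`C[N+:3]([BH-:5](c1ccco1)c1ccco1)=[CH2:7]>>C[N:3]([B:5](c1ccco1)c1ccco1)[CH3:7]`

`CC(C)[BH-:5](C(C)C)[N+:3](C)=[CH2:7]>>CC(C)[B:5](C(C)C)[N:3](C)[CH3:7]`

Taken from left to right as drawn, the one reaction is a hydride shift from boron to carbon in the Lewis adduct of a borane and an imine and so is the other.

One thing changes between the two drawings: the 2-furyl member has two 2-furyl rings on B5 where the isopropyl member has two isopropyl groups. Each ring is attached through the carbon next to its oxygen, each isopropyl group through its middle carbon. On the left-hand side of each reaction stands one molecule. There B5 carries H5 and a formal negative charge, and it is bonded to N3, which carries a formal positive charge, one methyl group and a double bond to C7, a methylene end. On the right-hand side stands one neutral molecule, with three atoms bonded to B5. N3 now carries two methyl groups, and one of them is C7 with the former H5 on it. Both members share these changes: H5-C7 is a new bond, B5-H5 is lost, and C7-N3 drops to a single bond. On both sides the varied groups stand directly on B5, an atom whose bonds change. They are next to N3, and B5 and N3 lie between them and C7.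

Reactants and products keep their gas-phase structures, and the solvent model is applied to these in a single-point calculation; two reaction energies within 1.0 kcal/mol of each other are too close to call; otherwise the more negative one is named as the lower; what is compared throughout is the electronic reaction energy at B3LYP-D3(BJ)/def2-SVP; both reaction energies are defined alike: the difference between the reactant and the product, each at its lowest located minimum, with the left-hand side subtracted.

In the gas phase the reaction energy of the 2-furyl member is -32.2 kcal/mol and that of the isopropyl member -30.4 kcal/mol: the 2-furyl member is lower in reaction energy by 1.8 kcal/mol.

The 2-furyl member has a reaction energy of -26.3 kcal/mol in a conductor-like polarizable continuum model of acetonitrile, the isopropyl member one of -25.6 kcal/mol; with a difference of 0.7 kcal/mol no lower member is named.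

The isopropyl member's reaction energy less the 2-furyl member's equals the energy of an exchange on paper, in which the isopropyl member's reaction runs forwards and the 2-furyl member's backwards.

The 2-furyl member's reaction energy shifts by +5.9 kcal/mol between the gas phase and the conductor-like model of acetonitrile; the isopropyl member's shifts by +4.8 kcal/mol; that takes the difference from +1.8 kcal/mol to +0.7 kcal/mol: a change of 1.1 kcal/mol.

In this class, where 115 pairs of 80 reactions are counted, signs aside, the median is 5.5 kcal/mol for a reaction energy's shift and 0.6 kcal/mol for a difference's change, and 1.0 kcal/mol bounds the change in eight pairs out of ten; of 79 pairs with a lower member in the gas phase, that member is still the lower in the conductor-like model of acetonitrile in 69, the other one in none, and the call is too close in 10; this pair was itself counted.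

Looking ahead to the next pair of this class, the difference in the conductor-like model of acetonitrile can be put equal to the one in the gas phase, a rule that is off by 1.0 kcal/mol or less eight times out of ten; the lower member stays the lower in 69 of 79 pairs that can be ranked; the 0.6 kcal/mol of a difference compares with 5.5 kcal/mol for a reaction energy on its own: at least double; whether the continuum model is right in itself, these counts do not say.

The rule, applied to this pair, misses by 1.1 kcal/mol, outside the 1.0 kcal/mol allowed; in the gas phase the lower reaction energy belongs to the 2-furyl member; in the conductor-like model of acetonitrile the call is too close.

How often such an estimate holds was counted on some computed cases of the class; for further cases it may hold less often.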